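Look at this step the way the forecaster did: `c1cc(ccc1Br)[C@@H]1[C@@H](OCc2ccc3ccccc3c2)C[N:5](CC1)CCC[CH2:1][Br:3]>>[Br-:3].c12cc(ccc2cccc1)CO[C@H]1C[N+:5]2([CH2:1]CCC2)CC[C@@H]1c1ccc(Br)cc1`. What came to mind first? The forecaster reasoned that two neutral ends of one molecule would become a cation and an anion. In kind, the step is a cyclisation in which an amine displaces bromide from its own chain.

What would that separation of charge cost in the gas phase? The forecaster argued that only the molecule itself could stabilize the developing ions. It concluded that the transition state should be late and strongly polar, with the leaving bromide carrying much of a negative charge.

Is there any help for you to find in the structures? The forecaster thought that bromide should be a good leaving group. It also thought that the aryl and naphthyl framework might offer some stabilization. N5 was expected to be a fairly good nucleophile, and C1 should be unhindered. The forecaster assumed that the oxygen on the piperidine ring would slightly lower the electron density at N5.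

And the tether? The forecaster reasoned that the ring closure should be favourable in entropy, because only a few rotors of the chain would have to freeze. It pictured a bent approach of N5 to C1, and it expected that bend to cost some energy. The forecaster guessed its figure for the barrier from these points.

You should also ask about the geometry. The forecaster reasoned that a late transition state should stretch Br3-C1 well beyond its normal length. It expected the forming C1-N5 bond to be fairly advanced, and it thought that the ring constraint should favour a short contact.

Now turn to the calculation. OrbMol v2 (a neural network potential) provided both energies and geometries. Here numbers mean gas-phase free energy (298 K and 1 atm, low modes after Grimme), measured from the starting minimum.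

How high is the climb? You get a barrier of 26.6 kcal/mol. The blind forecast of 21.0 kcal/mol for the barrier lies 5.6 kcal/mol under the calculated value. Next comes a 2.1 kcal/mol reaction energy between the path's two minima, with the products still together as an ion pair. One starting conformer lies behind the barrier.

How far have the two bonds changed at the saddle point? For this, Wiberg bond orders were computed with GFN2-xTB. The saddle point has C1-N5 with a bond order of 0.34 at the saddle and Br3-C1 with a bond order of 0.54.

What about the bond to bromine? The reactant has Br3-C1 measuring 1.95 Å at the reactant end, and the saddle point has a Br3-C1 length of 2.51 Å at the saddle. The forecast of 2.55 Å for Br3-C1 is 0.04 Å longer than the calculated value.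

And the bond to N5? The product has C1-N5 of length 1.51 Å at the product end of the path, and the saddle point has C1-N5 of length 2.01 Å at the saddle point. The forecast of 2.08 Å for C1-N5 is 0.07 Å longer than the calculated value. The potential approximates ωB97M-V in def2-TZVPD. The reaction energy is uphill only because nothing solvates the ions in the gas phase: in a polar solvent such a ring closure runs downhill, to the ammonium salt.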